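The question is which bonds change in the step `FC(F)(F)O[C@H:3]1[CH2:7][C:6](c2ccccc2)=[N:9]1>>FC(F)(F)O/[CH:3]=[N:9]/[C:6](c1ccccc1)=[CH2:7]` and how high its barrier stands. One bond has to be broken, C7-C3, and three others change their order: C7-C6 rises to a double bond, N9-C3 rises to a double bond, and C6-N9 drops to a single bond. No new bond has to appear between two atoms that were apart. The reactant `FC(F)(F)O[C@H:3]1[CH2:7][C:6](c2ccccc2)=[N:9]1` is a four-membered ring with one carbon-nitrogen double bond in it. Going round the ring as drawn, C3 is joined to C7, C7 to C6, C6 to N9 by the double bond, and N9 back to C3. C3 carries a hydrogen and the trifluoromethoxy group, C7 is the ring's methylene, C6 carries the phenyl group, and N9 carries nothing beyond its two ring bonds. The break at C7-C3 opens the ring, and the product `[CH2:7]=[C:6](/[N:9]=[CH:3]/OC(F)(F)F)c1ccccc1` is an open chain. Reading along that chain, C7 is a methylene end doubly bonded to C6, C6 still bears the phenyl group and is singly bonded to N9, and N9 is doubly bonded to C3, which still bears its hydrogen and the trifluoromethoxy group. The count of bonds balances at every atom. C3 gives up its bond to C7 and takes a second bond to N9, while C7 gives up its bond to C3 and takes a second bond to C6. C6 gives up its second bond to N9, and N9 keeps C6 and C3 as its two neighbours throughout. The phenyl group and the trifluoromethoxy group each stay on their carbon. All four changes belong to the same step, with one saddle point between the ring and the chain.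

Energies are electronic, at B3LYP-D3(BJ)/def2-SVP; the barrier is counted from the minimum at the reactant end of the path; each number in a solvent rests on single points at the gas-phase geometries and is set against the gas phase; 0.5 kcal/mol or less counts as about the same. The calculation gives this ring opening a barrier of 26.3 kcal/mol in the gas phase. For acetonitrile, the conductor-like model raises the barrier by 1.4 kcal/mol; SMD raises it by 2.4 kcal/mol. For toluene, the conductor-like model raises the barrier by 0.8 kcal/mol; SMD raises it by 1.5 kcal/mol. Acetonitrile leaves the barrier 0.6 kcal/mol above where toluene leaves it, both in the conductor-like model. Charges are IAO charges. The labelled atoms are C3, C7, C6 and N9, the ring atoms of the reactant as drawn, and at them C7-C3 breaks, C7-C6 rises to a double bond, N9-C3 rises to a double bond and C6-N9 drops to a single bond. Signs aside, the labelled atoms bear about as much charge at the transition state as at the reactant end of the path. Take 100 steps computed alike whose labelled atoms bear about as much charge, signs aside, at the transition state: acetonitrile in the conductor-like model lowers the barrier in 48 of them, leaves it about the same in 35 and raises it in 17; this step is among the 17 with the higher barrier; in SMD acetonitrile raises this step's barrier.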